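`Cl[C:3]([CH:9]=[CH2:8])=[CH2:1].O=C1CC[CH:4]=[C:2]1Br>>O=C1CC[C@@H:4]2[CH2:8][CH:9]=[C:3](Cl)[CH2:1][C@:2]12Br`

`F[C:3]([CH:9]=[CH2:8])=[CH2:1].O=C1CC[CH:4]=[C:2]1Br>>O=C1CC[C@H:4]2[CH2:8][CH:9]=[C:3](F)[CH2:1][C@@:2]12Br`

Read from left to right, both reactions drawn here are of one class: each is a Diels-Alder reaction.

The single change between the two reactions: the group on C3 is a chlorine atom in the chloro member and a fluorine atom in the fluoro member. All else is identical, except that the two products are drawn with opposite handedness; the hand drawn is arbitrary, as each reaction gives both enantiomers. In each member the diene is a butadiene chain, C1, C3, C9, C8, with double bonds C3-C1 and C8-C9 and the halogen on the inner carbon C3. The partner in both is the same dienophile, a five-membered cyclic ketone with the ring double bond C4-C2; C2 carries a bromine atom and stands next to the carbonyl carbon, and C4 carries a hydrogen. Two bonds form: C8-C4 and C1-C2. None breaks outright. C3-C1, C8-C9 and C4-C2 each drop to a single bond, and C9-C3 rises to a double bond. Worth keeping straight: the changed group sits on C3, which gains no new bond itself but is directly bonded to C1, one end of the new C1-C2 bond. Products: a new six-membered ring, C1, C2, C4, C8, C9, C3, fused to the five-membered ketone ring along C4-C2, with bromine on C2 and the chlorine or fluorine still on C3, now a carbon of the C9-C3 double bond.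

One set of geometries, from the gas phase, serves both media; the zero of both barriers is the separated molecules; all barriers here are electronic energies from one level, B3LYP-D3(BJ)/def2-SVP; gaps of 1.0 kcal/mol or less are left uncalled. For the chloro member the barrier in the gas phase is 12.1 kcal/mol, for the fluoro member it is 13.3 kcal/mol; between the two lies a gap of 1.2 kcal/mol, the chloro member being the lower. In a conductor-like polarizable continuum model of toluene one finds a barrier of 12.5 kcal/mol for the chloro member and of 13.5 kcal/mol for the fluoro member: the two lie 1.0 kcal/mol apart, too close to call. From the gas phase to the conductor-like model of toluene the chloro member's barrier moves by +0.4 kcal/mol and the fluoro member's by +0.2 kcal/mol; the fluoro member's barrier less the chloro member's makes a gap of +1.2 kcal/mol before the change and of +1.0 kcal/mol after, a move of 0.2 kcal/mol. Across 3,493 counted pairs of 3,736 reactions in this class, by size, the median move is 0.4 kcal/mol for a barrier and 0.2 kcal/mol for a gap, and eight gaps of ten move by 0.5 kcal/mol or less; of the 2,041 pairs whose gap is called in the gas phase, the order is kept in the conductor-like model of toluene by 1,891, turned round by none and too close to call for 150; the count holds this pair too. If a further pair of this class is in question, the gap in the gas phase stands for the gap in the conductor-like model of toluene, give or take 0.5 kcal/mol in eight cases of ten; a single barrier is another matter: its median move, 0.4 kcal/mol, is at least twice the gap's, 0.2 kcal/mol; these numbers leave aside how near the continuum model comes to the truth. The gap of this pair moves by 0.2 kcal/mol, which lies within the 0.5 kcal/mol of eight in ten; the chloro member has the lower barrier in the gas phase; in the conductor-like model of toluene the two are too close to call.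

How often such an estimate holds was counted on some computed cases of the class; for further cases it may hold less often.

The gas-phase barriers are better taken from ωB97M-V/def2-TZVP, which on the same geometries gives 19.8 kcal/mol for the chloro member and 20.8 kcal/mol for the fluoro member.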